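In the step as drawn, `c1ccc([C:4]#[N+:1][CH2-:7])cc1.C[CH:2]=[O:6]>>C[C@@H:2]1[C:4](c2ccccc2)=[N:1][CH2:7][O:6]1`, a phenyl ring sits on C4, while C2 carries a methyl group and one hydrogen. As drawn, from left to right, this step is a 1,3-dipolar cycloaddition of a nitrile ylide to a carbonyl group. The partner on the left is the ylide `[CH2-:7][N+:1]#[C:4]c1ccccc1`: C4 is triply bonded to N1, which has a formal positive charge, and N1 is bonded to C7, a methylene end with a formal negative charge. The other partner is acetaldehyde, `C[CH:2]=[O:6]`, with its carbonyl group between C2 and O6. The product `C[C@H:2]1[O:6][CH2:7][N:1]=[C:4]1c1ccccc1` is a neutral molecule with a five-membered ring made up of C2, C4, N1, C7 and O6. On the product side, C4-C2 is a new bond, joining the carbon that bears the phenyl ring to the carbon that bears the methyl group. C7-O6 forms as well. C2-O6 drops to a single bond. The ring has a carbon-nitrogen double bond in place of the triple bond of the ylide, and the formal charges are gone. C2 is a stereocentre in the product, bearing the methyl group, one hydrogen, O6 and C4, and the drawing gives one configuration at it. Electronic energies in the gas phase are used throughout; the two levels differ in how the energy is computed, not in the structures: the geometries are those of B3LYP-D3(BJ)/def2-SVP; reaction energies are differences between the separate, relaxed molecules of the two sides. This step's reaction energy is -49.9 kcal/mol at B3LYP/def2-SVP and -56.2 kcal/mol at B3LYP-D3(BJ)/def2-SVP, a shift of -6.3 kcal/mol. Within the class, over 51 counted steps, the same change of level shifts the reaction energy by -7.0 kcal/mol in the median, by -8.4 kcal/mol to -4.8 kcal/mol in eight of ten; this step is among those counted and lies inside that span. Given a further step of the class, take 7.0 kcal/mol off the value at B3LYP/def2-SVP, and the result estimates that step's reaction energy at B3LYP-D3(BJ)/def2-SVP; 2.2 kcal/mol is the margin (how far that span reaches from its median); it is the shift's spread that the margin measures: how near either level comes to the true value is another matter. On this step: -49.9 kcal/mol less 7.0 kcal/mol gives -56.9 kcal/mol; at B3LYP-D3(BJ)/def2-SVP the calculation gives -56.2 kcal/mol, a gap of 0.7 kcal/mol, inside the margin.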